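The step as drawn is `C/[CH:7]=[CH:4]/[CH:1]=[O:3].C/[CH:5]=[CH:8]/c1ccco1>>C[C@@H:7]1[CH:4]=[CH:1][O:3][C@H:8](c2ccco2)[C@H:5]1C`. A methyl group sits on C7, which begins the conjugated chain C7, C4, C1, O3, and O3 is the carbonyl oxygen on C1. In the other partner a methyl group sits on C5, and a furan ring sits on C8. Two bonds form, C7-C5 and O3-C8. C7-C4, C1-O3 and C5-C8 drop to single bonds, and C4-C1 rises to a double bond. The furan ring stays on C8, which ends up joined to O3 and C5. The ring of the product has six atoms, one of them oxygen.

As drawn, from left to right, this step is a hetero-Diels-Alder reaction of a heterodiene with an alkene.

From these structures the forecaster reasoned that the furan ring on C8 would make C5 the nucleophilic end of the alkene. It expected C5 to attack C7 as the electrophilic end of the conjugated carbonyl chain. The forecaster argued that C7-C5 should therefore form first and that O3-C8 should lag. The forecaster thought oxygen a weaker bonding partner and expected the furan to stabilise cationic character at C8, so that this bond could wait. The forecaster expected a single concerted stage with no intermediate. The forecaster judged the height of the barrier from the mild activation of both partners and the methyl groups on both reacting carbons. The forecaster concluded that the transition state should be central.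

Two conventions apply from here on. The level is B3LYP-D3(BJ)/def2-SVP in the gas phase, the energies are given in electronic energy and a barrier is counted from the complex of the two partners, unless something else is named. The transition state computed for this step is the exo one. Endo and exo go by the alkene's methyl group here, and not by its aryl group. By bond order is meant the Wiberg bond order in the IAO basis.

For the pair C7-C5 and O3-C8, 23% of the way along the stretch of the path in which the bonds change, the electronic energy at B3LYP-D3(BJ)/def2-SVP in the gas phase lies 19.3 kcal/mol above the complex of the two partners; C7-C5 measures 2.22 Å (bond order 0.23), O3-C8 measures 2.44 Å (0.08).

Where does the transition state lie? The transition state is reached at 42% of the stretch of the path in which the bonds change. The blind forecast that the transition state would be central does not hold: judged by how far the bond changes have come, the transition state is early.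

How high does the energy stand there? The calculation finds a 29.9 kcal/mol barrier in electronic energy above the complex of the two partners at ωB97M-V/def2-TZVP//B3LYP-D3(BJ)/def2-SVP in the gas phase. The path itself shows a 25.2 kcal/mol barrier in electronic energy above the complex of the two partners at B3LYP-D3(BJ)/def2-SVP in the gas phase. The blind forecast of 23.0 kcal/mol for the barrier in electronic energy above the complex of the two partners at B3LYP-D3(BJ)/def2-SVP in the gas phase turned out 2.2 kcal/mol too low.

Do C7-C5 and O3-C8 change together or one after the other? The blind forecast that C7-C5 would change before O3-C8 along the path holds: along the path C7-C5 changes before O3-C8. C7-C5 is half changed at 38% of the stretch of the path in which the bonds change, and O3-C8 is half changed at 66% of that stretch.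

Does the path pass through one stage or several? The blind forecast that the path would run in one stage holds: along the path the bonds change in one stage.

Now C7-C5 and O3-C8 once more: 99% of the way along the stretch of the path in which the bonds change, the electronic energy at B3LYP-D3(BJ)/def2-SVP in the gas phase lies 1.2 kcal/mol below the complex of the two partners; C7-C5 measures 1.56 Å (bond order 0.96), O3-C8 measures 1.55 Å (0.85). At 99% of that stretch the path is not yet at its end: the energy there lies 13.9 kcal/mol above the minimum at the product end of the path. The calculation gives a reaction energy that comes to -15.1 kcal/mol in electronic energy between the minima at the two ends of the path at B3LYP-D3(BJ)/def2-SVP in the gas phase.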